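We begin at the reactant end of the path, with the two molecules as drawn and every bond still in its place. Let us write the whole step out on the board: `C[S:8]Cc1cccc(Cl)c1.CO[CH2:1][Br:9]>>CO[CH2:1][S@@+:8](C)Cc1cccc(Cl)c1.[Br-:9]`. As drawn, from left to right, this step is a bimolecular alkylation of a sulfide by an alkyl halide to a sulfonium salt.

Take the left-hand molecule first. S8 is bonded to two carbons: a methyl carbon, and a methylene carbon that joins it to a benzene ring. That ring carries a chlorine atom, meta to the methylene group. Now the second molecule. C1 is a methylene carbon bonded to Br9 and to the oxygen of a methoxy group.

Across the arrow, S8 is bonded to three carbons and carries a positive formal charge, and C1 is one of those three. Br9 stands alone as bromide, with a negative formal charge. The methyl group, the methoxy group and the chlorinated ring stay as they are on both sides. Two bonds are at stake. The new bond S8-C1 forms, and C1-Br9 breaks, in the same step. C1 stands in both changing bonds, and we ring it on the board.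

We should agree on our terms now. For everything that goes up on this board, energies are given in electronic energy at B3LYP-D3(BJ)/ma-def2-SVP (with p functions on hydrogen) in a conductor-like polarizable continuum model of acetonitrile, unless something else is named, and a barrier is counted from the complex of the two partners; the geometries were optimised in that medium too. We also fix our language for the bonds: the charges are IAO charges and the bond orders are of Wiberg's kind, in the IAO basis.

Let us keep our eyes on three atoms, S8, C1 and Br9, and on the two contacts that link them through C1. In the calculation, at 1% of the stretch of the path in which the bonds change the electronic energy at B3LYP-D3(BJ)/ma-def2-SVP (with p functions on hydrogen) in a conductor-like polarizable continuum model of acetonitrile is 2.2 kcal/mol above the complex of the two partners, with S8-C1 at 3.28 Å (bond order 0.02), C1-Br9 at 2.15 Å (0.77).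

Where does the transition state lie? The transition state lies at 53% of the stretch of the path in which the bonds change. And how far have the bond changes come at that saddle point? Judged by how far the bond changes have come at the transition state, 51% on average (under 40% early, over 60% late), the transition state is central; the per cent of the stretch says where it lies on the way, which is another measure. The path runs in two stages through a single transition state, with no minimum between them.

How high does the transition state stand? The calculation gives a barrier in electronic energy above the complex of the two partners at B3LYP-D3(BJ)/ma-def2-SVP (with p functions on hydrogen) in a conductor-like polarizable continuum model of acetonitrile that comes to 7.4 kcal/mol. Beside it stands a barrier in electronic energy above the complex of the two partners at ωB97M-V/def2-TZVP//B3LYP-D3(BJ)/ma-def2-SVP (with p functions on hydrogen) in a conductor-like polarizable continuum model of acetonitrile that comes to 11.8 kcal/mol.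

Now we turn back to S8, C1 and Br9, on the product side of the transition state, with the same two bonds in view. Where do these three atoms stand there? On the computed path, at 74% of the stretch of the path in which the bonds change the electronic energy at B3LYP-D3(BJ)/ma-def2-SVP (with p functions on hydrogen) in a conductor-like polarizable continuum model of acetonitrile is 6.0 kcal/mol above the complex of the two partners, with S8-C1 at 2.35 Å (bond order 0.51), C1-Br9 at 3.06 Å (0.09).

The point at 74% of that stretch is not the path's end: its energy stands 9.2 kcal/mol above the minimum at the product end of the path. The step comes out with a -3.2 kcal/mol reaction energy in electronic energy between the minima at the two ends of the path at B3LYP-D3(BJ)/ma-def2-SVP (with p functions on hydrogen) in a conductor-like polarizable continuum model of acetonitrile.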